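`CC(C)/[CH:8]=[S+:1]/[O-:3].COC(=O)CC[C:2]#[CH:9]>>COC(=O)CC[C:2]1=[CH:9][O:3][S:1][C@@H:8]1C(C)C`

`CC(C)/[CH:8]=[S+:1]/[O-:3].CCOC(=O)C[C:2]#[CH:9]>>CCOC(=O)C[C:2]1=[CH:9][O:3][S:1][C@H:8]1C(C)C`

Taken from left to right as drawn, the one reaction is a 1,3-dipolar cycloaddition of a sulfine (a thiocarbonyl oxide) to an alkyne and so is the other.

One group separates the two reactions: the (methoxycarbonyl)methyl member carries a (methoxycarbonyl)methyl group where the ethoxycarbonyl member carries an ethoxycarbonyl group. The left-hand side of each reaction holds two separate molecules. One is the same sulfine in both members, with an isopropyl group and a hydrogen on C8, a double bond C8-S1, a positive formal charge on S1 and a negative formal charge on O3. The other is a terminal alkyne, with a hydrogen on C9 and a carbon chain on C2. The right-hand side of each reaction holds one molecule with a five-membered ring of C2, C9, O3, S1 and C8, and it bears no formal charges. Two bonds are new in both members: C8-C2 and O3-C9. C8-S1 drops to a single bond, and C2-C9, a triple bond on the left-hand side, is drawn as a double bond on the right-hand side. The changed group stands further off from the atoms whose bonds change, with a methylene carbon between it and C2 on both sides of each reaction.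

Reaction energies are ranked with their signs, the more negative being the lower, and not ranked at 1.0 kcal/mol or less apart; the reaction energies compared are electronic ones, from the single level B3LYP-D3(BJ)/def2-SVP; reactants and products keep their gas-phase structures, and the solvent model is applied to these in a single-point calculation; both reaction energies are defined alike: the difference between the separate, relaxed molecules of the two sides, with the left-hand side subtracted.

For the reaction energy in the gas phase the calculation returns -66.8 kcal/mol for the (methoxycarbonyl)methyl member and -68.1 kcal/mol for the ethoxycarbonyl member; the ethoxycarbonyl member's reaction energy is the lower of the two, by 1.3 kcal/mol.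

In a conductor-like polarizable continuum model of toluene the reaction energy of the (methoxycarbonyl)methyl member is -64.0 kcal/mol and that of the ethoxycarbonyl member -64.7 kcal/mol: a difference of 0.7 kcal/mol, too close to call.

Subtracting the (methoxycarbonyl)methyl member's reaction energy from the ethoxycarbonyl member's gives the energy of a formal exchange: the ethoxycarbonyl member's reaction forwards, the (methoxycarbonyl)methyl member's backwards.

Between the gas phase and the conductor-like model of toluene the shifts in reaction energy are +2.8 kcal/mol for the (methoxycarbonyl)methyl member, +3.4 kcal/mol for the ethoxycarbonyl member: the difference goes from -1.3 kcal/mol to -0.7 kcal/mol, a change of 0.6 kcal/mol.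

Within the class (566 counted pairs from 461 reactions), 0.3 kcal/mol is the median size of a difference's change, 2.5 kcal/mol that of a reaction energy's shift; in eight pairs out of ten the change is 0.5 kcal/mol or less; for the 435 pairs that can be ranked in the gas phase, the ranking in the conductor-like model of toluene is the same in 422, reversed in none and too close to call in 13; this pair was itself counted.

If a further pair from the class is to be judged, take the difference as it stands in the gas phase and use that value in the conductor-like model of toluene: eight pairs out of ten stay within 0.5 kcal/mol; of the 435 ranked pairs the ranking survives in 422; for a single reaction energy the median shift is 2.5 kcal/mol, two times the difference's 0.3 kcal/mol or more; agreement between the two settings is counted; the accuracy of the continuum model is a separate matter.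

This pair: a change of 0.6 kcal/mol in the difference, outside the 0.5 kcal/mol that covers eight pairs in ten; and a ranking is possible in the gas phase (the ethoxycarbonyl member lower) but not in the conductor-like model of toluene.

How often such an estimate holds was counted on some computed cases of the class; for further cases it may hold less often.

Oxidised sulfur needs a larger basis than def2-SVP. On the same geometries the more reliable ωB97M-V/def2-TZVP gives gas-phase reaction energies of -52.6 kcal/mol for the (methoxycarbonyl)methyl member and -54.3 kcal/mol for the ethoxycarbonyl member.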